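Start with the groups on the reacting atoms, as drawn in `C[CH:6]=[C:9]=O.O=[C:4]=[CH:5]Cl>>C[C@H:6]1[C:9](=O)[C@H:5](Cl)[C:4]1=O`. As drawn, from left to right, this step is a [2+2] cycloaddition of two ketenes to a cyclobutane-1,3-dione.

What sits on the reacting atoms of the left-hand molecule? C6 bears a methyl group and a hydrogen, and a double bond joins it to C9. C9 carries no hydrogen, and its other double bond goes to oxygen. This molecule is methylketene.

Now turn to the second molecule, chloroketene. C5 bears a chlorine and a hydrogen, and a double bond joins it to C4. C4 carries no hydrogen either, and its other double bond goes to oxygen. You are looking at one skeleton twice: a substituted end carbon, a central carbon, an oxygen. C6 and C5 are the substituted ends, and C9 and C4 are the central carbons.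

Which bonds have to change? C6-C4 forms, linking the methyl-bearing carbon to the central carbon of chloroketene. C9-C5 forms, linking the central carbon of methylketene to the chlorine-bearing carbon. Each new bond joins the substituted end of one molecule to the central carbon of the other. C6-C9 drops to a single bond, and C5-C4 drops to a single bond. No bond breaks, and the two carbon-oxygen double bonds stand on both sides of the arrow. Count the hydrogens: C6 and C5 each carry one on both sides, so no hydrogen shifts.

What is new in the product? A four-membered carbon ring, in which the ketone carbons C9 and C4 are not bonded to each other. The drawing gives C6, with its methyl group, and C5, with its chlorine, each a defined configuration.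

Both barriers count from the separated molecules, at B3LYP-D3(BJ)/def2-SVP, with geometries and harmonic frequencies of that level, as ideal gases at 298.15 K and 1 atm each; in this class two molecules meet at the saddle point. The Gibbs free energy of activation is the electronic barrier plus the changes in zero-point energy and thermal enthalpy, plus the entropy term, which is minus the temperature times the change in entropy. This reaction's barrier: 7.8 kcal/mol in electronic energy, 21.9 kcal/mol in free energy; the correction is +14.1 kcal/mol. Two molecules become one unit at the saddle point, so free motion turns into vibration: the entropy term alone comes to +13.2 kcal/mol. 99 reactions of the class are counted: their median correction is +13.8 kcal/mol, and four of five run from +12.9 kcal/mol to +14.7 kcal/mol; here it lies inside that range. What to try on a further reaction of the class: add 13.8 kcal/mol, allow a margin of 0.9 kcal/mol; at least four cases in five stayed inside that. Here: 7.8 kcal/mol plus 13.8 kcal/mol makes 21.6 kcal/mol, against 21.9 kcal/mol computed: 0.3 kcal/mol apart, inside the margin.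

How often such an estimate holds was counted on some computed cases of the class; for further cases it may hold less often.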